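Which bonds change, between which labelled atoms, when the ring of this step gives up its two nitrogen atoms? In `CC(=O)N(C)[C:6]1=[C:5](C)[CH2:3][N:4]=[N:1][CH2:7]1`, the ring methylene carbons C3 and C7 carry the ring nitrogens N4 and N1; C3 stands next to C5, which bears a methyl group, and C7 stands next to C6, which bears an amide nitrogen with a methyl group and an acetyl group on it. The whole step is drawn as `CC(=O)N(C)[C:6]1=[C:5](C)[CH2:3][N:4]=[N:1][CH2:7]1>>CC(=O)N(C)[C:6]([C:5](C)=[CH2:3])=[CH2:7].[N:4]#[N:1]`. The step drawn here, read from left to right, is a retro-Diels-Alder loss of dinitrogen from a 3,6-dihydropyridazine to a diene. On the left stands one molecule, a six-membered ring of C3, N4, N1, C7, C6 and C5, with a double bond N1-N4 and a double bond C5-C6. On the right stand two molecules, the open-chain diene `[CH2:3]=[C:5](C)[C:6](=[CH2:7])N(C)C(C)=O` and dinitrogen `[N:4]#[N:1]`. Two bonds break, C3-N4 and C7-N1, and no pair of atoms that is unbonded on the left is bonded on the right. C3-C5 rises to a double bond, and so does C6-C7, while C5-C6 drops to a single bond. N1-N4, double in the ring, is a triple bond in dinitrogen. C3 and C7 end as the two methylene ends of the diene, with C5 and C6 as its inner carbons. Electronic energies in the gas phase are used throughout; one set of geometries, optimised at B3LYP-D3(BJ)/def2-SVP, serves both levels; reaction energies are differences between the separate, relaxed molecules of the two sides. At B3LYP-D3(BJ)/def2-SVP this step's reaction energy is -30.0 kcal/mol; at B3LYP-D3(BJ)/def2-TZVP it is -36.3 kcal/mol, a shift of -6.3 kcal/mol. Within the class, over 345 counted steps, the median shift is -6.1 kcal/mol, with eight of ten between -6.6 kcal/mol and -5.5 kcal/mol; this step, one of those counted, lies inside that span. With a further step of this class in hand, the reaction energy at B3LYP-D3(BJ)/def2-TZVP is estimated as the one at B3LYP-D3(BJ)/def2-SVP less 6.1 kcal/mol; 0.6 kcal/mol is the margin (how far that span reaches from its median); such a margin covers the move from one level to the other and says nothing of the error left at the second. This step by the rule: -30.0 kcal/mol less 6.1 kcal/mol comes to -36.1 kcal/mol; at B3LYP-D3(BJ)/def2-TZVP the calculation gives -36.3 kcal/mol; the two values lie 0.2 kcal/mol apart, inside the margin.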